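A: Next to the moving bond of `N(C(=O)c1[c:6]([NH:7][C:1](=[O:4])[c:2]2cccc[cH:5]2)c2c(nc(C(F)(F)F)cc2)o1)NC(=O)c1ccccc1`, molecule A, the carbonyl carbon C1 carries the phenyl ring through C2, and N7 carries H7 and C6. C6 belongs to a furan ring fused to a pyridine ring, and its neighbour in the furan ring holds a carbonyl group leading into a chain of two linked nitrogens and a benzoyl group.

B: In `Clc1ccc(cc1Cl)Nc1nn2c(O)cc([n:13]c2[c:12]1[C:11]([NH:9][c:8]1[cH:10]ccc(C)c1C)=[O:15])C`, molecule B, the carbonyl carbon C11 sits on C12 of a five-membered ring fused to a six-membered ring, and N9 carries H9 and C8. C8 belongs to a benzene ring with two methyl groups, one of them on the carbon beside C8.

A: In each the step is a rotation about the bond from carbon to nitrogen in an N-aryl amide. In both drawings the nitrogen holds one hydrogen and one aromatic carbon, and the carbonyl carbon holds another aromatic carbon.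

B: They part at the ring on the carbonyl carbon. C2 belongs to a plain phenyl ring, while C12 stands beside a fusion carbon that carries the ring nitrogen N13, on the same side as the amide. On the nitrogen side, C6 has an acyl chain on its ring neighbour and C8 has a methyl group.

A: The geometries and energies stem from a neural network potential, OrbMol v2. Where do the groups of molecule A stand?

B: At the outset C6 of molecule A stands on the side of O4, and at the finish H7 does. The torsion angle O4-C1-N7-C6 of molecule A moves from about 0° through -66° at the top to about -170°.

A: What does the bond under rotation do? C1-N7 of molecule A goes from 1.37 Å at the outset to 1.45 Å at the top and to 1.38 Å at the finish. At the outset the total of the bond angles around N7 of molecule A is 359°, at the top about 340°, at the finish 360°.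

B: And its neighbours? C6-N7 of molecule A turns as well on the way. C1-C2 of molecule A turns as well on the way. At the outset the departure from flat about C1-C2 of molecule A is about 20°, at the top about 0°, at the finish about 40°.

A: What does the path cost? Barriers count from the starting form, in gas-phase electronic energy. The calculation shows a barrier of 14.3 kcal/mol for molecule A and a barrier of 8.9 kcal/mol for the way back of molecule A.

B: A single starting conformer stands behind each barrier. The second minimum of molecule A sits 5.4 kcal/mol above the first.

A: Which group faces O15 in the other drawing? At the outset C8 of molecule B stands on the side of O15, and at the finish H9 does. At the outset the dihedral angle O15-C11-N9-H9 of molecule B is about 180°, at the top 76°, at the finish about 5°.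

B: And the axis here? At the top C11-N9 of molecule B comes to 1.43 Å; it is 1.36 Å at the outset and 1.37 Å at the finish. The angle sum at N9 of molecule B goes from 360° at the outset to about 350° at the top and to 356° at the finish.

A: What becomes of the amide hydrogen and the ring nitrogen? At the top the contact H9···N13 of molecule B comes to 3.5 Å; it is 2.1 Å at the outset and 4.2 Å at the finish. A turn about N9-C8 of molecule B comes with the motion. At the top the departure from flat about N9-C8 of molecule B comes to about 20°; it is about 10° at the outset and about 40° at the finish.

B: And the energy? We get a climb of 19.4 kcal/mol to the saddle point for molecule B and 13.6 kcal/mol for the reverse step of molecule B. The second minimum of molecule B sits 5.8 kcal/mol above the first.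

A: From molecule A to molecule B the barrier goes up by 5.1 kcal/mol.

B: Read that beside the whole drawings: molecule A has a trifluoromethyl group on its pyridine ring, and molecule B has a hydroxyl group on its six-membered ring and a dichlorophenylamino group on its five-membered ring.

A: These molecules differ in more than the groups next to the axis. The contact to N13 belongs to molecule B alone among these two drawings.

B: One way over the top was computed per molecule, and others may exist. All the figures here come from that single trained model.

A: OrbMol v2 imitates ωB97M-V/def2-TZVPD.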